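How much does the barrier of this ring closure depend on the level of theory we choose?

Let us begin with the drawing, `C/[C:2](N)=[N:5]\[C:6](N)=[C:3](/C)N>>C[C:2]1(N)[N:5]=[C:6](N)[C:3]1(C)N`. On the left stands an open chain. C2 carries a methyl group and an amino group and is doubly bonded to N5. N5 is singly bonded to C6, which carries an amino group and is doubly bonded to C3. C3 carries a methyl group and an amino group. So each of the three carbons in the chain bears an amino group, and the two end carbons each bear a methyl group as well.

On the right, C2 and C3 are bonded to each other, and C2, N5, C6 and C3 make up a four-membered ring. Reading across the arrow, C2-C3 forms as a new bond, C6-C3 drops to a single bond, C6-N5 rises to a double bond, and C2-N5 drops to a single bond. At the saddle point the reacting atoms form a ring of four atoms.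

The saddle point and the minima on both sides were optimised at B3LYP-D3(BJ)/def2-SVP, and every other level here is a single point on those geometries. How high is the barrier on these structures? How far does that number differ from one level to another? And what separates the two ends of the path?

One convention comes before any energy: what follows is electronic energy at B3LYP-D3(BJ)/def2-SVP in the gas phase wherever nothing else is named, with each barrier counted from the minimum at the reactant end of the path.

Let us take the shifts before the barriers themselves. Three other levels come up: one keeps the basis set of the geometry, and two share another basis set. Here is the one with the same basis set. Set against B3LYP-D3(BJ)/def2-SVP, B3LYP/def2-SVP//B3LYP-D3(BJ)/def2-SVP moves the barrier, counted from the minimum at the reactant end of the path, by 0.7 kcal/mol, which counts as about the same, both in electronic energy in the gas phase. Now we change to the other basis set. Set against B3LYP-D3(BJ)/def2-SVP, M06-2X/def2-TZVP//B3LYP-D3(BJ)/def2-SVP raises the barrier, counted from the minimum at the reactant end of the path, by 1.9 kcal/mol, both in electronic energy in the gas phase. One more level remains. Set against B3LYP-D3(BJ)/def2-SVP, ωB97M-V/def2-TZVP//B3LYP-D3(BJ)/def2-SVP moves the barrier, counted from the minimum at the reactant end of the path, by 0.5 kcal/mol, which counts as about the same, both in electronic energy in the gas phase.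

Now for the heights themselves, in the same order, opening with the level of the geometry. With the saddle point and the minima on both sides kept as optimised at B3LYP-D3(BJ)/def2-SVP, the barrier in electronic energy above the minimum at the reactant end of the path in the gas phase comes to 30.5 kcal/mol at B3LYP-D3(BJ)/def2-SVP, 31.1 kcal/mol at B3LYP/def2-SVP, 32.4 kcal/mol at M06-2X/def2-TZVP and 30.9 kcal/mol at ωB97M-V/def2-TZVP.

The two ends of the path remain, the open chain and the four-membered ring. What stands between them at each level? Between chain and ring the calculation gives a 12.4 kcal/mol reaction energy in electronic energy between the minima at the two ends of the path at B3LYP-D3(BJ)/def2-SVP in the gas phase. Then comes a 13.2 kcal/mol reaction energy in electronic energy between the minima at the two ends of the path at B3LYP/def2-SVP//B3LYP-D3(BJ)/def2-SVP in the gas phase. Beside these stands a 9.9 kcal/mol reaction energy in electronic energy between the minima at the two ends of the path at M06-2X/def2-TZVP//B3LYP-D3(BJ)/def2-SVP in the gas phase. The closing entry is a 7.1 kcal/mol reaction energy in electronic energy between the minima at the two ends of the path at ωB97M-V/def2-TZVP//B3LYP-D3(BJ)/def2-SVP in the gas phase.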